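`C[Si](C)(C)[C:9]1=[CH:1][C@H:7]2[N:5]=[N:4][C@:8]1(C)[N:6]=[N:2]2>>C[Si](C)(C)[c:9]1[c:8](C)[n:4][n:5][cH:7][cH:1]1.[N:2]#[N:6]`

`CC(C)(C)[C:9]1=[CH:1][C@H:7]2[N:5]=[N:4][C@:8]1(C)[N:6]=[N:2]2>>CC(C)(C)[c:9]1[c:8](C)[n:4][n:5][cH:7][cH:1]1.[N:2]#[N:6]`

The pair shown is made of two reactions of a single class: each time, from left to right as drawn, a retro-Diels-Alder loss of dinitrogen from the bicyclic adduct of an azine and an alkyne.

Both reactions share one core on the left-hand side: a bicyclic molecule with C7 and C8 as bridgeheads, linked by three two-atom bridges, namely the carbon pair C1 and C9, the nitrogen pair N4 and N5, and the nitrogen pair N2 and N6. C7 carries a hydrogen and C8 a methyl group. Each left-hand side is that single molecule; each right-hand side is two molecules, an aromatic six-membered ring and dinitrogen. Two bonds are gone on the right, C8-N6 and N2-C7, and no atoms are joined there that were apart on the left. N6-N2 is drawn double on the left and triple on the right, as the dinitrogen molecule. The other six atoms, C1, C7, N5, N4, C8 and C9, make up the ring, with N4 and N5 as neighbours. The one group that changes is on C9: trimethylsilyl in the trimethylsilyl member, tert-butyl in the tert-butyl member. On the left, C9 is bonded directly to C8, the carbon end of the broken C8-N6, and sits two bonds from C7 by way of C1. On the right, the group is on the ring at C9, next to C8.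

What is compared throughout is the electronic reaction energy at B3LYP-D3(BJ)/def2-SVP; either member's reaction energy is a difference between the separate, relaxed molecules of the two sides: right-hand side less left-hand side; the structures of reactants and products were optimised once, in the gas phase, and both media use them; two reaction energies within 1.0 kcal/mol of each other are too close to call; otherwise the more negative one is named as the lower. The reaction energies in the gas phase are -56.0 kcal/mol (the trimethylsilyl member) and -57.8 kcal/mol (the tert-butyl member); the tert-butyl member's reaction energy is the lower of the two, by 1.8 kcal/mol. Taken in a conductor-like polarizable continuum model of acetonitrile, the reaction energy is -57.7 kcal/mol in the trimethylsilyl member's case and -59.6 kcal/mol in the tert-butyl member's; the two differ by 1.9 kcal/mol, with the tert-butyl member the lower. The tert-butyl member's reaction energy less the trimethylsilyl member's equals the energy of an exchange on paper, in which the tert-butyl member's reaction runs forwards and the trimethylsilyl member's backwards. The trimethylsilyl member's reaction energy shifts by -1.7 kcal/mol between the gas phase and the conductor-like model of acetonitrile; the tert-butyl member's shifts by -1.8 kcal/mol; the difference was -1.8 kcal/mol and becomes -1.9 kcal/mol: a change of 0.1 kcal/mol. From 42 reactions of this class 53 pairs were formed and counted: the median shift of a reaction energy is 1.8 kcal/mol in size, the median change of a difference 0.3 kcal/mol; eight in ten differences change by 0.5 kcal/mol or less; 30 pairs can be ranked in the gas phase, and in the conductor-like model of acetonitrile the ranking is unchanged in 28, reversed in none and lost, as too close, in 2; the pairs counted for the class include this pair. In the case of one more pair from this class, the difference in the gas phase is kept as the estimate in the conductor-like model of acetonitrile, with 0.5 kcal/mol either way covering eight cases out of ten; the ranking is kept in 28 of 30 ranked pairs; for a single reaction energy the median shift is 1.8 kcal/mol: at least twice a difference's 0.3 kcal/mol; the counts compare one setting with the other and give no verdict on the continuum model. Held against that rule, this pair's difference changes by 0.1 kcal/mol, within the rule's 0.5 kcal/mol; the tert-butyl member stays the lower member, in the gas phase and in the conductor-like model of acetonitrile.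

How often such an estimate holds was counted on some computed cases of the class; for further cases it may hold less often.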